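Question: what happens along the path of the step `CC(C)/[CH:6]=[S+:5]/[O-:8].CS(=O)(=O)/[CH:2]=[CH:7]/C>>CC(C)[C@@H:6]1[S:5][O:8][C@H:2](S(C)(=O)=O)[C@H:7]1C`, from its reactant end to its product end?

The step drawn here, read from left to right, is a 1,3-dipolar cycloaddition of a sulfine (a thiocarbonyl oxide) to an alkene.

At the reactant end stand `CC(C)/[CH:6]=[S+:5]/[O-:8]` and `CS(=O)(=O)/[CH:2]=[CH:7]/C`. In the sulfine, C6 carries the isopropyl group and a hydrogen atom and is double-bonded to S5. S5 bears the positive formal charge and is bonded to O8, which bears the negative one. In the alkene, C2 carries the methylsulfonyl group, C7 carries a methyl group, and a double bond joins C2 and C7. The product `CC(C)[C@@H:6]1[S:5][O:8][C@H:2](S(C)(=O)=O)[C@H:7]1C` contains a ring of five atoms, running C6, S5, O8, C2, C7 and back to C6. In that ring S5 is bonded to C6 and O8, and O8 is bonded to S5 and C2. Neither S5 nor O8 carries a formal charge there. Two bonds form, C6-C7 and O8-C2. C6-S5 drops to a single bond, and C7-C2 drops to a single bond. The isopropyl group stays on C6, the methylsulfonyl group on C2 and the methyl group on C7. At the transition state the reacting atoms form a ring of five atoms, and the shape is endo.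

How many stages does the path have? The path runs in one stage.

For the numbers that come next, barriers are counted from the complex of the two partners; unless something else is named they are given in electronic energy, in the gas phase, at B3LYP-D3(BJ)/def2-SVP. For the bonds, the bond orders are of Wiberg's kind, in the IAO basis.

Where does the transition state lie? The transition state comes at 51% of the stretch of the path in which the bonds change.

And how does it stand in terms of bond change? Judged by how far the bond changes have come, the transition state is early.

The atoms to look at are C6 and C7, and O8 and C2: 50% into the stretch of the path in which the bonds change, the electronic energy at B3LYP-D3(BJ)/def2-SVP in the gas phase stands at 16.3 kcal/mol above the complex of the two partners; C6-C7 is 2.16 Å long (bond order 0.41), O8-C2 is 2.17 Å long (0.30).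

How high is the transition state? The calculation gives a barrier of 16.2 kcal/mol in electronic energy above the complex of the two partners at B3LYP-D3(BJ)/def2-SVP in the gas phase. On the same geometry, a second level gives a barrier of 25.4 kcal/mol in electronic energy above the complex of the two partners at ωB97M-V/def2-TZVP//B3LYP-D3(BJ)/def2-SVP in the gas phase.

Do the two new bonds change together or one after the other? C6-C7 is half changed at 55% of the stretch of the path in which the bonds change, and O8-C2 is half changed at 64% of that stretch.

Beyond the transition state, the atoms to look at are again C6, C7, O8 and C2: 76% into the stretch of the path in which the bonds change, the electronic energy at B3LYP-D3(BJ)/def2-SVP in the gas phase stands at 3.6 kcal/mol above the complex of the two partners; C6-C7 is 1.81 Å long (bond order 0.81), O8-C2 is 1.88 Å long (0.67).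

At 76% of that stretch the path is not yet at its end: the energy there lies 38.8 kcal/mol above the minimum at the product end of the path. The step as a whole has a -35.2 kcal/mol reaction energy in electronic energy between the minima at the two ends of the path at B3LYP-D3(BJ)/def2-SVP in the gas phase. The def2-SVP basis is too small for the bonds of oxidised sulfur. On the same geometries the more reliable ωB97M-V/def2-TZVP gives this step a reaction energy of -28.0 kcal/mol.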